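Notes to self on `[H]/[N:9]=[C:7](O)\[CH:4]=[N:1]/C>>C[n:1]1[nH:9][c:7](O)[cH:4]1`, the ring closure of `[H]/N=C(O)\C=N/C` to `Cn1cc(O)[nH]1`.

Start with what sits where. The reacting chain is N9, C7, C4, N1, four atoms in a row. N9 is an imine nitrogen that carries one hydrogen. C7 carries the hydroxyl group and is drawn with a double bond to N9. C4 carries one hydrogen and is drawn with a double bond to N1. N1 carries the methyl group. So the two ends of the chain are both nitrogens, and each of them has exactly one substituent outside the chain.

Now the product. The two end nitrogens are joined, which gives a four-membered ring, and all substituents stay on the atoms they started on: the methyl group on N1, the hydrogen on N9, the hydroxyl group on C7, the hydrogen on C4.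

Bond bookkeeping. N1-N9 forms, and it is the only new bond. C7-N9 drops to a single bond. C7-C4 rises to a double bond. C4-N1 drops to a single bond. Nothing breaks outright. At the transition state the reacting atoms form a ring of four atoms.

Questions to carry along the path. How far apart are the two nitrogens near the start of the stretch in which the bonds change, and what is the energy there? Where on that stretch does the transition state lie? How high is the barrier, and what does a second level of theory say about it?

Conventions, once, so I do not mix things up when I reread this: bond orders are Wiberg bond orders in the IAO basis and charges are IAO charges, and energies are given in electronic energy at B3LYP-D3(BJ)/def2-SVP in the gas phase, unless something else is named, and a barrier is counted from the minimum at the reactant end of the path.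

Walking from the reactant end, the thing to look at is the distance between the two nitrogens and whether any bond order has appeared between them. In the calculation, at 5% of the stretch of the path in which the bonds change the electronic energy at B3LYP-D3(BJ)/def2-SVP in the gas phase is 44.6 kcal/mol above the minimum at the reactant end of the path, with N1-N9 at 2.40 Å (bond order 0.11).

Next thing to look at: the same nitrogen pair further along, close to the top of the profile. There, at 48% of that stretch the energy is 75.3 kcal/mol, with N1-N9 at 2.11 Å (bond order 0.52).

For my own orientation on N1-N9 itself, N1-N9 reaches half of its change at 47% of the stretch of the path in which the bonds change.

Where is the top? According to the computed path, the transition state lies at 55% of that stretch. By the calculation's own criterion, judged by how far the bond changes have come, the transition state is late. As for the form of the profile, the path runs in one stage.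

That leaves the height. The path's own level yields a barrier in electronic energy above the minimum at the reactant end of the path at B3LYP-D3(BJ)/def2-SVP in the gas phase that comes to 75.9 kcal/mol. The single-point refinement on the same geometries comes out with a barrier in electronic energy above the minimum at the reactant end of the path at ωB97M-V/def2-TZVP//B3LYP-D3(BJ)/def2-SVP in the gas phase that comes to 78.0 kcal/mol.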